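Read this the way you read any scheme on a page, starting with the drawing: `C[C:4]1=[C:5](c2cccc(F)c2)[CH2:3][O:7][S@@:8](=O)[CH2:2]1>>C[C:4]([C:5](c1cccc(F)c1)=[CH2:3])=[CH2:2].O=[S:8]=[O:7]`. The forecaster thought at once that C2-S8 and C3-O7 were two very different bonds to cut.

Before following that thought, look at what is on the page. The ring has six atoms as drawn: C2, S8, O7, C3, C5 and C4. C4 carries a methyl group, C5 carries a meta-fluorophenyl group, and S8 carries one more oxygen besides O7. C2-S8 and C3-O7 break. C2-C4 and C5-C3 each rise to a double bond, O7-S8 rises to a double bond, and C4-C5 drops to a single bond. As drawn, from left to right, this step is a retro-hetero-Diels-Alder loss of sulfur dioxide from a sultine to a diene.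

The forecaster pictured the carbon-sulfur bond as long and weak. The sulfur should be soft and ready to accept the electron pair. The carbon-oxygen bond was thought to be shorter and stiffer. The forecaster reasoned that C2-S8 would be stretched well beyond its normal length at the saddle point, while C3-O7 would have moved only partway. For the barrier, the forecaster reasoned that sulfur dioxide was an excellent fragment to lose. The aryl ring should gain conjugation with the forming diene, and that should ease the barrier somewhat. The forecaster inferred a barrier height from these two points. Bond breaking should be substantial at the saddle point, and the diene should not yet be fully conjugated. The forecaster concluded that the transition state would be central.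

Now to the calculation. The saddle point on this path has a single imaginary frequency of 378i cm-1, and the path runs in one stage.

Start with the carbon-sulfur bond. The path opens with a C2-S8 distance of 1.90 Å at the reactant end of the path, and next comes a C2-S8 distance of 2.32 Å at the transition state. The forecast of 2.45 Å for C2-S8 was 0.13 Å too long, which counts as a hit.

The carbon-oxygen bond is the next one to read. The calculation sets a C3-O7 distance of 1.44 Å at the reactant end of the path beside a C3-O7 distance of 1.96 Å at the transition state. The forecast of 2.05 Å for C3-O7 was 0.09 Å too long, which counts as a hit.

How far have the two breaking bonds come at the saddle point? By bond order is meant the Wiberg bond order in the IAO basis, by charge the IAO charge, at B3LYP-D3(BJ)/def2-SVP. The bond order of C2-S8 at the transition state, 0.40, and that of C3-O7, 0.40, are about the same. C2-S8 has covered 53% of the way to its product bond order at the transition state, and C3-O7 has covered 57% of the way to its product bond order. On average the two breaking bonds stand at 55% of their change in bond order, and the calculation gives a synchronicity of 0.96 at the transition state. In the motion across the saddle point, C2-S8 makes up 23% of the stretching of the two breaking bonds in the imaginary mode, and C3-O7 makes up 77% of the stretching of the two breaking bonds in the imaginary mode. Along the path C3-O7 and C2-S8 change together. The forecaster's guess that C3-O7 would lag behind C2-S8 at the saddle point does not hold. The blind forecast that the transition state would be central holds: the transition state is central.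

The carbon frame of the ring has a C2-C4 bond order of 1.40 at the transition state, a C5-C3 bond order of 1.39 and a C4-C5 bond order of 1.35. At the sulfur end stands an O7-S8 bond order of 1.11.

What remains is the price of the step. Unless something else is named, an energy here is an electronic energy at ωB97M-V/def2-TZVP on geometries from B3LYP-D3(BJ)/def2-SVP in the gas phase, and a barrier is counted from the minimum at the reactant end of the path. The path computed for this step runs through the exo saddle point, though the endo one is lower in energy. Across the whole step the calculation has a 4.0 kcal/mol reaction energy in electronic energy between the minima at the two ends of the path at ωB97M-V/def2-TZVP//B3LYP-D3(BJ)/def2-SVP in the gas phase. Keeping the structures of the saddle point and of the minima on both sides as B3LYP-D3(BJ)/def2-SVP gave them, the barrier in electronic energy above the minimum at the reactant end of the path in the gas phase is 19.4 kcal/mol at B3LYP-D3(BJ)/def2-SVP, 19.1 kcal/mol at B3LYP-D3(BJ)/6-31G(d), 26.9 kcal/mol at M06-2X/6-311+G(d,p), 25.4 kcal/mol at ωB97X-D/6-311+G(d,p) and 24.7 kcal/mol at ωB97M-V/def2-TZVP. The blind forecast of 23.0 kcal/mol for the barrier in electronic energy above the minimum at the reactant end of the path at ωB97M-V/def2-TZVP//B3LYP-D3(BJ)/def2-SVP in the gas phase was 1.7 kcal/mol too low, which counts as a hit.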